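`Br/[CH:7]=[CH:9]/[CH:1]=[CH2:5].CC(C)[CH:6]=[O:4]`

Two bonds have to be made, C5-C6 and C7-O4, in the reaction `Br/[CH:7]=[CH:9]/[CH:1]=[CH2:5].CC(C)[CH:6]=[O:4]>>CC(C)[C@@H:6]1[CH2:5][CH:1]=[CH:9][C@@H:7](Br)[O:4]1`. As drawn, from left to right, this step is a hetero-Diels-Alder reaction of a diene with a heterodienophile. The diene is `[CH2:5]=[CH:1]/[CH:9]=[CH:7]/Br`, a bromobutadiene: a chain of four carbons running C5, C1, C9, C7, with one double bond between C5 and C1 and another between C9 and C7, the two linked through the single bond C1-C9. C5 is a methylene end with no substituent. C7, at the other end, carries the bromine atom and one hydrogen, and the bromine stands trans to C1 across the double bond as drawn. The heterodienophile is `CC(C)[CH:6]=[O:4]`, isobutyraldehyde: its carbonyl carbon C6 bears one hydrogen and an isopropyl group, and its carbonyl oxygen is O4. The methylene end C5 thus meets the carbonyl carbon C6, while the bromine-bearing C7 meets the oxygen O4. Four bonds already present change their order. C1-C9 rises to a double bond. C5-C1 drops to a single bond, C9-C7 drops to a single bond, and C6-O4 drops to a single bond. The product `CC(C)[C@@H:6]1[CH2:5][CH:1]=[CH:9][C@@H:7](Br)[O:4]1` is a six-membered ring of five carbons and one oxygen, with O4 now linking C6 and C7. In it, C7 bears bromine, hydrogen and the ring oxygen, C6 bears isopropyl, hydrogen and the ring oxygen, and both centres are drawn with a defined configuration. At the saddle point the reacting atoms form a ring of six atoms, and the transition state is exo. Gas phase, electronic energies, barriers from the separated molecules; the geometries come from B3LYP-D3(BJ)/def2-SVP. This step's barrier reads 30.8 kcal/mol at B3LYP/def2-SVP and 22.4 kcal/mol at B3LYP-D3(BJ)/def2-SVP, a move by -8.4 kcal/mol. Over 638 steps of the class, computed alike, that change has a median of -7.2 kcal/mol; its middle eight tenths run from -8.9 kcal/mol to -6.0 kcal/mol: this step lies inside that span. A next step of this class computed alike: its barrier at B3LYP/def2-SVP plus the class's median, give or take 1.7 kcal/mol, is what to expect at B3LYP-D3(BJ)/def2-SVP: it held in eight of ten or more of these steps. For this step too the sum came within the allowance: 23.6 kcal/mol, 1.2 kcal/mol from its barrier at B3LYP-D3(BJ)/def2-SVP.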